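`FC(F)(F)[C:4]#[N+:7][O-:2].COC(=O)[C:8]1=[CH:3]C(=O)C=CC1=O`

Five atoms make up the ring in which the bonds change: C4, N7 and O2 come from one molecule, C3 and C8 from the other. The first molecule is trifluoroacetonitrile oxide, `FC(F)(F)[C:4]#[N+:7][O-:2]`. It is a three-atom chain with N7 in the middle, formally positive; O2, formally negative, stands at one end, and C4, which carries the trifluoromethyl group, at the other. The second molecule is a para-benzoquinone with a methyl ester on one ring carbon, `COC(=O)[C:8]1=[CH:3]C(=O)C=CC1=O`. Its six-membered ring holds two ketone groups and two carbon-carbon double bonds. The ester group sits on C8, and C3, the neighbouring ring carbon, carries one hydrogen. Each of these two atoms also has a ketone carbon as its other ring neighbour. The second double bond of the ring, with a hydrogen on each of its carbons, lies between the two ketone carbons on the opposite side.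

The reaction as drawn is `FC(F)(F)[C:4]#[N+:7][O-:2].COC(=O)[C:8]1=[CH:3]C(=O)C=CC1=O>>COC(=O)[C@@:8]12C(=O)C=CC(=O)[C@@H:3]1[C:4](C(F)(F)F)=[N:7][O:2]2`. The new bond C4-C3 forms and the new bond O2-C8 forms, joining the two molecules at both ends of the chain. C3-C8 drops to a single bond, and C4-N7 drops to a double bond.

The product, `COC(=O)[C@@:8]12C(=O)C=CC(=O)[C@@H:3]1[C:4](C(F)(F)F)=[N:7][O:2]2`, is bicyclic. A five-membered ring, running through C3, C4, N7, O2 and C8, shares one edge with the original six-membered ring. The trifluoromethyl group stays on C4, now a ring carbon doubly bonded to N7. The ester group stays on C8, which now bears O2 and no hydrogen. C3 keeps its hydrogen. Both ketone groups and the second double bond of the quinone stand unchanged in the six-membered ring, and C3 and C8 are drawn as stereocentres.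

54 reactions that we have computed ourselves make up a card of this reaction's class: each, as drawn, a 1,3-dipolar cycloaddition of a nitrile oxide to an alkene, each with a path that joins its two ends; all of them pair a nitrile oxide with a doubly activated cyclic alkene. Energies are electronic energies at ωB97M-V/def2-TZVP//B3LYP-D3(BJ)/def2-SVP in the gas phase; a barrier counts from the separated molecules. The card's median barrier is 7.4 kcal/mol, and eight of ten of its barriers lie between 5.1 kcal/mol and 12.6 kcal/mol. As an estimate for a member left out, the median of the others has a mean absolute error of 2.3 kcal/mol; for 56% of the members it lies within two kcal/mol. Made without this reaction, the estimate is 7.3 kcal/mol. Its calculated barrier is 8.4 kcal/mol. This barrier lies inside the span in which eight of ten of the card's barriers lie. At 1.1 kcal/mol too low, the estimate's miss is smaller than the card's mean error of 2.3 kcal/mol. At the saddle point, for C4-C3 eight of ten of the card's reactions have 2.11 Å to 2.24 Å, the card estimates 2.17 Å, and the calculation gives 2.10 Å; for O2-C8 eight of ten of the card's reactions have 2.20 Å to 2.38 Å, the card estimates 2.29 Å, and the calculation gives 2.42 Å. By how far its bonds have changed, this is an early transition state.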